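What happens to the boryl group on this substituted cyclopentadiene, and how far does its barrier depend on the calculation?

Let us begin with the groups that sit on the reacting atoms, as drawn: `C[B:8](C)[C@H:6]1[CH:2]=[CH:4][CH:3]=[C:7]1c1ccccc1F>>C[B:8](C)[C@@:7]1(c2ccccc2F)[CH:6]=[CH:2][CH:4]=[CH:3]1`. The step drawn here, read from left to right, is a [1,5]-sigmatropic shift of a boryl group around a cyclopentadiene ring.

Take the drawing slowly. Boron B8 carries two methyl groups, and a further bond runs from it to C6. C6 is the one saturated carbon of the ring: it holds B8, one hydrogen and its two ring neighbours, C2 and C7. C7 stands right beside it and carries the aryl group, a benzene ring with a fluorine on the carbon adjacent to the point of attachment. C7 has no hydrogen of its own. The remaining ring carbons, C2, C4 and C3, each hold one hydrogen.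

The ring has five carbons and two double bonds. Those double bonds are C4-C2 and C7-C3, joined through the single bond C3-C4, and the saturated C6 links C2 to C7.

Now the changes. B8-C6 breaks and B8-C7 forms, which places boron on the neighbouring carbon, the one with the aryl group. The double bonds shift in the same step: C7-C3 drops to a single bond and C3-C4 rises to a double bond, while C4-C2 drops to a single bond and C6-C2 rises to a double bond. Every hydrogen stays on its own carbon.

The product, `C[B:8](C)[C:7]1(c2ccccc2F)[CH:6]=[CH:2][CH:4]=[CH:3]1`, has C7 as its saturated ring carbon, and C7 now bears both the boryl group and the aryl group, while C6 keeps its hydrogen as a member of the new diene.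

Electronic energies in the gas phase, barriers from the reactant at its lowest located minimum; both levels on geometries from B3LYP-D3(BJ)/def2-SVP. At B3LYP/def2-SVP this step's barrier is 11.0 kcal/mol, at B3LYP-D3(BJ)/def2-SVP 10.1 kcal/mol: a move by -0.9 kcal/mol. For that change the class's median is +0.1 kcal/mol over 46 steps computed alike; eight of ten lie between -0.9 kcal/mol and +0.8 kcal/mol; this step lies at the lower edge of that span. Between B3LYP/def2-SVP and B3LYP-D3(BJ)/def2-SVP the class's median move is small, +0.1 kcal/mol: on a next step of this class computed alike it is the allowance that counts: 1.0 kcal/mol around the barrier at B3LYP/def2-SVP with the median added, as in eight of ten or more of these steps. This step's own sum, 11.1 kcal/mol, misses its barrier at B3LYP-D3(BJ)/def2-SVP by 1.0 kcal/mol: within the allowance; taken as it is, the barrier at B3LYP/def2-SVP misses that at B3LYP-D3(BJ)/def2-SVP by 0.9 kcal/mol; this step is itself among the 46 steps counted.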